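Note to self, two drawings to keep side by side: `C[N:9]=[CH2:5].C[O:1][CH2:6]C>>C[N:9]([CH2:5][O:1]C)[CH2:6]C` is the first reaction and `[H]/N=[CH:4]/C.C#C[C:2](C)=[O:11]>>[H]/N=[C:4](/C)[C:2](C)(C#C)[OH:11]` is the second reaction. When an imine splits the carbon-oxygen bond of an ether, and when another imine adds its carbon-hydrogen bond across the carbonyl of a ketone, which of these two carries the higher barrier, in electronic energy and in free energy, and by how much does the gap between them move?

Start with the first reaction. The imine `C[N:9]=[CH2:5]` has a methyl group on N9, and N9 is double-bonded to C5, a methylene end. The ether `C[O:1][CH2:6]C` has O1 between a methyl group and C6, and C6 is the methylene of an ethyl group. What has to happen reads straight off the labels. The ethyl group moves from oxygen to nitrogen: C6-O1 breaks and C6-N9 forms. The oxygen, with its methyl group still on it, lands on the old imine carbon: O1-C5 forms. C5-N9 drops to a single bond. Count them up: two bonds form, one breaks, and one goes from double to single. The product `C[N:9]([CH2:5][O:1]C)[CH2:6]C` is a tertiary amine. N9 now carries three carbon groups: the methyl group it had, the ethyl group through C6, and a methoxymethyl group through C5. The imine double bond is gone, and so is the ether link between O1 and C6. In their place stands a new chain with N9, C5 and O1 in a row, and O1 is still an ether oxygen, now between C5 and its methyl group. At the saddle point N9, C5, O1 and C6 form a ring of four atoms. All the hydrogens of the first reaction sit on carbon, on the methyl groups and the methylene ends, and none of the bonds to them forms or breaks.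

Now the second reaction. The imine `[H]/N=[CH:4]/C` has a hydrogen on nitrogen, and its carbon C4 carries a methyl group and H4. The ketone `C#C[C:2](C)=[O:11]` has its carbonyl carbon C2 double-bonded to O11, with a methyl group and an ethynyl group on C2. Here a hydrogen is what travels, from carbon to oxygen: C4-H4 breaks and O11-H4 forms. C4 takes up C2 in its place: C2-C4 forms, a new carbon-carbon bond. C2-O11 drops to a single bond. The product `[H]/N=[C:4](/C)[C:2](C)(C#C)[OH:11]` still has its imine, with C4 double-bonded to nitrogen and the hydrogen still on that nitrogen. The old carbonyl carbon C2 now carries four groups: the methyl group, the ethynyl group, the hydroxyl group made of O11 and the former H4, and the imine carbon C4. The triple bond and both methyl groups sit outside the changing bonds. At the saddle point C2, C4, H4 and O11 form a ring of four atoms. The hydrogens of this drawing sit on the methyl groups, on nitrogen, on C4 and on the alkyne end.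

Where the drawings run alike: in each, a double bond between carbon and a heteroatom drops to a single bond, and a single bond breaks with its two ends landing on the two atoms of that double bond. Where they part: the first reaction spends the double bond of its imine and breaks a carbon-oxygen bond of the ether, while the second reaction leaves its imine double bond in place, breaks a carbon-hydrogen bond of the imine and spends the double bond of the ketone. The new bonds are carbon-nitrogen and carbon-oxygen in the first reaction, carbon-carbon and oxygen-hydrogen in the second.

Reading across the two drawings, in the second reaction a hydrogen is among the atoms whose bonds form or break, in the first reaction none is; both start from two molecules and end as one; the two are paired because their electronic barriers lie within 5.0 kcal/mol, their heavy atoms within three, they share no molecule and are not of one class. All barriers here stand at ωB97M-V/def2-TZVP on geometries from B3LYP-D3(BJ)/def2-SVP in the gas phase; each barrier is counted from the separated molecules. Temperature 298.15 K; zero-point and thermal terms from a frequency calculation at B3LYP-D3(BJ)/def2-SVP.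

For the first reaction, in kcal/mol: 74.4 in electronic energy, 74.1 with zero-point energy, 73.8 as an enthalpy, 85.3 as a free energy (harmonic, 1 atm), 83.8 as a free energy (low modes after Grimme, 1 M). The barrier of the second reaction, kind by kind, in kcal/mol: 77.8 (electronic energy), 75.0 (with zero-point energy), 74.7 (enthalpy), 86.7 (free energy, harmonic, 1 atm), 85.2 (free energy, low modes after Grimme, 1 M). Moving the standard state from 1 atm to 1 M lowers both free-energy barriers by 1.9 kcal/mol at 298.15 K (RT ln 24.46): in each reaction two molecules become one saddle point. What is left of the last step once the standard state is set aside, +0.4 in the first reaction and +0.4 kcal/mol in the second, is the low modes' treatment after Grimme.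

In electronic energy the second reaction's barrier is the higher by 3.4 kcal/mol, in free energy (low modes after Grimme, 1 M) by 1.4 kcal/mol: the gap has shrunk by 2.0 kcal/mol. Zero-point energy changes the first reaction's barrier less the second's by +2.5, the step to enthalpy by 0.0, the step to free energy by -0.5 and the last step by 0.0 kcal/mol; a plus raises the first reaction's barrier against the second's. Of the four steps zero-point energy moves the gap most; among pairs of this kind (a hydrogen at the changing bonds in one reaction alone; both from two molecules to one) chosen as this one is, computed alike, in which one step leads at all, it is that step in 57 of every 100. With zero-point energy the second reaction's barrier changes by -2.8 and the first reaction's by -0.3 kcal/mol: the lower step is the second reaction's.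

C4-H4 sits in the second reaction on the imine, at the carbon that also carries the methyl group and the double bond to nitrogen. As drawn, the first reaction starts with thirteen bonds to hydrogen, the second with nine. Above 2,500 cm-1 the first reaction has thirteen modes in the two separate molecules and thirteen at the saddle point, the second nine and eight; in both the first count equals the number of bonds to hydrogen atoms; in the second reaction one bond to hydrogen breaks, C4-H4, and one such mode is missing at the saddle point; in the first reaction none breaks and none is missing. The modes above 2,500 cm-1 move the first reaction's barrier by +0.1 and the second's by -4.4 kcal/mol: the second reaction's part is the lower; all other modes together move the first's by -0.4 and the second's by +1.6 kcal/mol. The zero-point step is the lower where a hydrogen is among the atoms whose bonds form or break, as in 67 of 100 pairs of this kind; here every pair of the kind is counted, whichever step leads, and only the two zero-point steps are compared. In the second reaction one stretch of a bond to hydrogen, a mode above 2,500 cm-1, is there in the two separate molecules and not at the saddle point: that of the bond that breaks; its zero-point energy comes off the barrier; the modes above 2,500 cm-1 put 4.5 kcal/mol between the two zero-point steps, and all other modes together close 2.0 kcal/mol of that gap again.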